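Let us put both reactions on the board, the first reaction as `C=C1N(C)[C:4]1=[O:1].[H][H]>>C=C1N(C)[CH:4]1[OH:1]` and the second reaction as `C/[N:7]=[N:12]/C.N=[C:6]=[O:2]>>[H]/N=[c:6]1/[o:2][n:12](C)[n:7]1C`. How do the barrier for a hydrogen molecule adding across the carbonyl group of a methylene-bearing three-membered ring and the barrier for a nitrogen-nitrogen double bond adding across the carbon-oxygen double bond of a three-atom chain stand against each other, once in electronic energy and once in free energy?

We start with the first reaction and read its left side. The molecule `C=C1N(C)[C:4]1=[O:1]` is a three-membered ring made of two carbons and one nitrogen. The nitrogen carries a methyl group and is bonded to both ring carbons. One ring carbon is C4, which carries O1 as its carbonyl oxygen. The other ring carbon carries a methylene end, joined to it by a double bond outside the ring. The partner `[H][H]` has two hydrogen atoms, Ha and Hb, and one bond between them.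

Now we trace the labels across the arrow. Ha-Hb breaks. Hb ends up on carbon, and C4-Hb forms. Ha ends up on oxygen, and O1-Ha forms. C4-O1 drops to a single bond. In `C=C1N(C)[CH:4]1[OH:1]` the atom C4 has four single bonds: to the ring nitrogen, to the other ring carbon, to Hb and to O1. What is there at the end that was not there at the start is a hydroxyl group on C4 and a hydrogen beside it. The three-membered ring, the methyl group on nitrogen and the methylene end all stand in the product as they stood in the reactant. Two bonds form and one breaks, and C4, O1, Ha and Hb are the atoms that react. At the transition state these reacting atoms form a ring of four atoms.

Over to the second reaction. The molecule `C/[N:7]=[N:12]/C` is a short chain in which two nitrogens, N7 and N12, are joined by a double bond, and each of them carries one methyl group. The partner `N=[C:6]=[O:2]` is a chain of three heavy atoms: C6 stands in the middle, with a double bond to O2 on one side and a double bond on the other side to a nitrogen that carries one hydrogen.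

Again we trace the labels. N7 ends up on C6, and N7-C6 forms. N12 ends up on O2, and N12-O2 forms. C6-O2 drops to a single bond, and N12-N7 drops to a single bond. In `[H]/N=[c:6]1/[o:2][n:12](C)[n:7]1C` the atoms C6, O2, N12 and N7 are closed into a four-membered ring, running carbon, oxygen, nitrogen, nitrogen. Each ring nitrogen keeps its methyl group. C6 keeps the nitrogen with its hydrogen, which now stands outside the ring as a double-bonded group. What is there at the end that was not there at the start is that ring with its two new bonds. At the transition state the reacting atoms here too form a ring of four atoms.

Now we read the two drawings against each other. In each reaction a carbon-oxygen double bond drops to a single bond, and both its carbon and its oxygen take on a new bond. In the first reaction the ring of the reactant is still there in the product, and the new bonds reach to hydrogen. In the second reaction the ring is built new, and its new bonds join carbon to nitrogen and oxygen to nitrogen. The first product carries a hydroxyl group and one methyl group, while the second carries its oxygen inside the ring and has two methyl groups.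

Side by side on the board, in the first reaction a hydrogen is among the atoms whose bonds form or break, in the second reaction none is; both start from two molecules and end as one; the two are paired because their electronic barriers lie within 5.0 kcal/mol, their heavy atoms within three, they share no molecule and are not of one class.

The level is ωB97M-V/def2-TZVP on geometries from B3LYP-D3(BJ)/def2-SVP in the gas phase throughout; each barrier is counted from the separated molecules.

A frequency calculation at B3LYP-D3(BJ)/def2-SVP gives the zero-point and thermal terms; the temperature is 298.15 K.

From electronic energy to free energy, the first reaction's barrier in kcal/mol reads 72.2 (electronic energy), 73.5 (zero-point energy added), 71.7 (enthalpy), 80.6 (free energy, harmonic, 1 atm), 78.6 (free energy, low modes after Grimme, 1 M).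

From electronic energy to free energy, the second reaction's barrier in kcal/mol reads 67.2 (electronic energy), 69.5 (zero-point energy added), 68.1 (enthalpy), 81.1 (free energy, harmonic, 1 atm), 79.2 (free energy, low modes after Grimme, 1 M).

Moving the standard state from 1 atm to 1 M lowers both free-energy barriers by 1.9 kcal/mol at 298.15 K (RT ln 24.46): in each reaction two molecules become one saddle point.

What is left of the last step once the standard state is set aside, -0.1 in the first reaction and 0.0 kcal/mol in the second, is the low modes' treatment after Grimme.

In electronic energy the first reaction's barrier is the higher by 5.0 kcal/mol; in free energy (low modes after Grimme, 1 M) the two lie within 1.0 kcal/mol of each other: the gap has closed to within that mark.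

Step by step, the first reaction's barrier less the second's changes by -1.0 with zero-point energy, by -0.4 on the way to enthalpy, by -4.1 on the way to free energy and by -0.1 kcal/mol in the last step: together -5.6 kcal/mol, from +5.0 kcal/mol in electronic energy to -0.6 kcal/mol in free energy (low modes after Grimme, 1 M); a plus raises the first reaction's barrier against the second's.

Of the four steps the step to free energy moves the gap most; that step leads in 42 of every 100 pairs of this kind (a hydrogen at the changing bonds in one reaction alone; both from two molecules to one) chosen as this one is, computed alike, in which one step leads at all.

From enthalpy to free energy (harmonic, 1 atm) the second reaction's barrier shifts by +13.0 and the first reaction's by +8.9 kcal/mol; 4.1 kcal/mol lies between the two steps, and the higher one is the second reaction's.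

Of the first reaction's step of +8.9 kcal/mol from enthalpy to free energy (harmonic, 1 atm), translation gives +8.4, rotation +0.9, the vibrations -0.4 kcal/mol.

The second reaction: translation +10.6, rotation +4.1, vibrations -1.7 kcal/mol: together the step of +13.0 kcal/mol from enthalpy to free energy (harmonic, 1 atm).

The gap between the two steps comes from the motion of whole molecules (translation and rotation), 5.4 kcal/mol; 1.3 kcal/mol of it is taken back by the vibrations; the larger of the two differences comes from the motion of whole molecules in 82 of 100 pairs of this kind in which this step leads.

The zero-point step is the lower where a hydrogen is among the atoms whose bonds form or break, as in 67 of 100 pairs of this kind; here every pair of the kind is counted, whichever step leads, and only the two zero-point steps are compared.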